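Let us put the step on the board and read the groups off the drawing: `C1N(S(c2cc(C(F)(F)F)ccc2)(=O)=O)c2c(ccc(c2)-c2cc(cc(F)c2)OC(F)F)O[C@H]1C[C:9]1COC1.[CH:7](C#N)=[CH2:3]>>c1cc(cc2N(C[C@H](C[C:9]3([CH2:3][CH:7]C#N)COC3)Oc12)S(=O)(=O)c1cc(C(F)(F)F)ccc1)-c1cc(F)cc(OC(F)F)c1`. The substrate carries a four-membered ring that holds one oxygen. C9 is a member of that ring, and it bears no hydrogen. Its neighbours are the two ring methylene carbons and one methylene carbon of a side chain. That side chain runs to a six-membered ring with one oxygen and one nitrogen, fused to a benzene ring, and a sulfonyl group sits on that nitrogen. In the acrylonitrile, C7 bears the cyano group and C3 is the methylene end.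

The drawing shows an addition of a carbon radical to an alkene with an acceptor group. One new bond, C9-C3, forms, and C3-C7 becomes single. Before we talk about energy, we want the geometry. How close are C9 and C3 in the transition structure, and how long is C3-C7 there?

In the reactant we have C3-C7 of length 1.33 Å at the path's start. The saddle point shows C9-C3 of length 2.27 Å in the transition structure and C3-C7 at 1.36 Å at the transition state. In the product we find C9-C3 of length 1.54 Å at the end of the path and C3-C7 at 1.49 Å at the end of the path.

Now we can ask how high the barrier is, and where the step finishes. For the energies, counting starts at the complex of the two partners, with gas-phase free energy (298 K and 1 atm, low modes after Grimme). The source of both geometries and energies is OrbMol v2, a neural network potential. The calculation shows a 7.4 kcal/mol barrier. The step as a whole comes with a -21.9 kcal/mol reaction energy from one end of the path to the other. The barrier is counted from a single arrangement and conformer of the partners, and a lower one is not ruled out. The potential mimics ωB97M-V in def2-TZVPD.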